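Let us begin with what the forecaster could see, and with what stayed hidden from it. On the board it had the drawn structures, the bonds that change, the level, the medium and the question, and every number of the calculation stayed out of its sight. The step as drawn is `C[C:4](C)=[N+:3]=[N-:8].CC[CH:5]=[C:2](C)C>>CC[CH:5]1[C:4](C)(C)[N:3]=[N:8][C:2]1(C)C`. The step drawn here, read from left to right, is a 1,3-dipolar cycloaddition of a diazo compound to an alkene. Partner A is `C[C:4](C)=[N+:3]=[N-:8]`, which bears N3, C4 and N8, and partner B is `CC[CH:5]=[C:2](C)C`, which bears C2 and C5.

Let us read the structures slowly. In partner A, C4 carries two methyl groups and is double-bonded to N3, and N3 carries the terminal N8. In partner B, a double bond joins C5 to C2. C5 carries an ethyl group and a hydrogen, and C2 carries two methyl groups. Two bonds form, C4-C5 and N8-C2, and the drawn product is a ring of five atoms: C5, C4, N3, N8 and C2. C5-C2 drops to a single bond. C4-N3 drops to a single bond as well.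

The forecaster reasoned from these structures alone. It reasoned that C4 would act as the nucleophilic end of the dipole. It expected C4 to seek C5 as the more open and more electrophilic alkene carbon, though it was probably mistaken about the polarity, since the methyl pair on C2 tends to make C5 the more nucleophilic end. The forecaster thought that the alkyl groups on both partners would give only an indifferent electronic match. The methyl pairs on C4 and C2 should push the barrier up further. The forecaster concluded that the barrier would be higher than for a diazo compound meeting an electron-poor alkene. The forecaster expected C4-C5 to be the shorter bond at the transition state. It expected N8-C2 to trail at a greater length on its way to the doubly methylated C2. It thought that both bonds would still be long at that point, and it concluded that the transition state would be early.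

Now we turn to the calculation and fix our terms: the level is ωB97M-V/def2-TZVP//B3LYP-D3(BJ)/def2-SVP in the gas phase, the energies are given in electronic energy and a barrier is counted from the separated molecules, unless something else is named. We start with the frontier orbitals of the separate partners. On the left of the board we put the HOMO of partner A at -5.4 eV at B3LYP-D3(BJ)/def2-SVP and the LUMO of partner A at -1.0 eV at B3LYP-D3(BJ)/def2-SVP. On the right we put the HOMO of partner B at -6.3 eV at B3LYP-D3(BJ)/def2-SVP and the LUMO of partner B at 0.6 eV at B3LYP-D3(BJ)/def2-SVP. Which pair of orbitals stands closest? The gap from the HOMO of partner B to the LUMO of partner A at B3LYP-D3(BJ)/def2-SVP, 5.3 eV, is smaller than the gap from the HOMO of partner A to the LUMO of partner B at B3LYP-D3(BJ)/def2-SVP, 6.0 eV.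

Next, what does the climb cost? We pull each partner into its shape at the transition state, pay for that, and then let the two distorted partners meet. The 19.2 kcal/mol of electronic energy to distort partner A, the 9.0 kcal/mol of electronic energy to distort partner B and the electronic interaction energy of -16.4 kcal/mol between them add up to the barrier of 11.8 kcal/mol in electronic energy above the separated molecules at B3LYP-D3(BJ)/def2-SVP in the gas phase. Our reference figure for the climb is a barrier of 14.9 kcal/mol at ωB97M-V/def2-TZVP//B3LYP-D3(BJ)/def2-SVP in the gas phase, in electronic energy, above the separated molecules. The blind forecast of 20.0 kcal/mol for the barrier in electronic energy above the separated molecules at ωB97M-V/def2-TZVP//B3LYP-D3(BJ)/def2-SVP in the gas phase turned out 5.1 kcal/mol too high. The whole step, from one side to the other, comes with a -43.1 kcal/mol reaction energy at ωB97M-V/def2-TZVP//B3LYP-D3(BJ)/def2-SVP in the gas phase, in electronic energy, between the separate, relaxed molecules of the two sides.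

Now the geometry of the saddle point. The optimised structure has C4-C5 measuring 2.31 Å at the transition state. The forecast of 2.20 Å for C4-C5 turned out 0.11 Å too short, which counts as a hit. Then we look at the nitrogen end of the new ring, where the structure has N8-C2 measuring 2.25 Å. The forecast of 2.50 Å for N8-C2 turned out 0.25 Å too long. The guess that C4-C5 would be the shorter forming bond at the transition state did not hold. The finished ring has C4-C5 measuring 1.55 Å at the product end of the path and N8-C2 measuring 1.50 Å.

To follow the bonds we switch to bond orders, and by bond order is meant the Wiberg bond order in the IAO basis, by charge the IAO charge, at B3LYP-D3(BJ)/def2-SVP. For the new bonds, the calculation has C4-C5 with a bond order of 0.32 at the transition state and N8-C2 with a bond order of 0.28. Inside the two partners we find C4-N3 with a bond order of 1.25, C5-C2 with a bond order of 1.53 and N3-N8 with a bond order of 2.25. Charge also crosses between the partners: partner A has given up 0.06 e of charge at the transition state, and partner B has taken up 0.06 e of charge at the transition state. Now the progress of each new bond: C4-C5 has covered 34% of the way to its product bond order at the transition state, and N8-C2 has covered 30% of the way to its product bond order. The two forming bonds have made 32% of their change in bond order on average. The blind forecast that the transition state would be early holds: this is an early transition state.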